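Which of all these numbers is the barrier of this step?

Start from the drawing: `COC(=O)[c:6]1c(=O)o[cH:9][cH:3][cH:5]1.Cl[CH:2]=[CH2:7]>>COC(=O)[C@:6]12C(=O)O[C@H:9]([CH:3]=[CH:5]1)[CH2:7][C@@H:2]2Cl`. In the ring of the first molecule, C6 carries the ester group and stands next to the lactone carbonyl carbon, and C9 is bonded to the ring oxygen. In the second molecule, C2 carries the chlorine and C7 is the methylene end. The new bonds are C6-C2 and C9-C7, C2-C7 drops to a single bond, and C5-C3 rises to a double bond. As drawn, from left to right, this step is a Diels-Alder reaction of a 2-pyrone with an alkene.

The forecaster judged the pyrone a reluctant, electron-poor diene because the ester and the lactone carbonyl would draw density away. It thought the chloroalkene only weakly polarized, so it expected poor electronic complementarity. It also expected the two substituents on adjacent carbons to add some cost. The forecaster concluded that all this should make the barrier high. For the overall energy, it reasoned that two new carbon-carbon bonds in place of two pi bonds would release plenty of energy. It expected the ring to give up its delocalization energy, and it thought the bridged product would carry a further penalty. The forecaster concluded that the step should stay clearly downhill in electronic energy, though with a reduced release.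

Now to your question: here the level is ωB97M-V/def2-TZVP//B3LYP-D3(BJ)/def2-SVP in the gas phase, energies are told in electronic energy and a barrier is measured from the separated molecules, save where something else is named. The saddle point then carries an 18.8 kcal/mol barrier in electronic energy above the separated molecules at ωB97M-V/def2-TZVP//B3LYP-D3(BJ)/def2-SVP in the gas phase. The blind forecast of 25.0 kcal/mol for the barrier in electronic energy above the separated molecules at ωB97M-V/def2-TZVP//B3LYP-D3(BJ)/def2-SVP in the gas phase was 6.2 kcal/mol too high.

With zero-point energy included, the step shows a 20.3 kcal/mol barrier in electronic energy with zero-point energy above the separated molecules at ωB97M-V/def2-TZVP//B3LYP-D3(BJ)/def2-SVP in the gas phase. Enthalpy brings a 19.5 kcal/mol barrier in enthalpy above the separated molecules at ωB97M-V/def2-TZVP//B3LYP-D3(BJ)/def2-SVP in the gas phase. At B3LYP-D3(BJ)/def2-SVP in the gas phase, enthalpy in place of electronic energy moves the barrier, counted from the separated molecules, by 0.7 kcal/mol: the two values count as about the same. Free energy brings a 33.9 kcal/mol barrier in free energy (harmonic, 1 atm) above the separated molecules at ωB97M-V/def2-TZVP//B3LYP-D3(BJ)/def2-SVP in the gas phase. At B3LYP-D3(BJ)/def2-SVP in the gas phase, free energy (harmonic, 1 atm) in place of electronic energy raises the barrier, counted from the separated molecules, by 15.1 kcal/mol.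

The treatment of low modes after Grimme gives each vibration an entropy between that of a harmonic oscillator and that of a free rotor, closer to the rotor the softer the vibration, while zero-point energy and enthalpy stay harmonic. That treatment yields a 34.0 kcal/mol barrier in free energy (low modes after Grimme, 1 atm) above the separated molecules at ωB97M-V/def2-TZVP//B3LYP-D3(BJ)/def2-SVP in the gas phase. Changing the standard state, the harmonic treatment has a 32.0 kcal/mol barrier in free energy (harmonic, 1 M) above the separated molecules at ωB97M-V/def2-TZVP//B3LYP-D3(BJ)/def2-SVP in the gas phase. The Grimme treatment then has a 32.1 kcal/mol barrier in free energy (low modes after Grimme, 1 M) above the separated molecules at ωB97M-V/def2-TZVP//B3LYP-D3(BJ)/def2-SVP in the gas phase.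

The path ends with a -26.1 kcal/mol reaction energy in electronic energy between the minima at the two ends of the path at ωB97M-V/def2-TZVP//B3LYP-D3(BJ)/def2-SVP in the gas phase. The same minima show a -18.7 kcal/mol reaction energy in electronic energy between the minima at the two ends of the path at B3LYP-D3(BJ)/def2-SVP in the gas phase. The separated molecules show a -32.3 kcal/mol reaction energy in electronic energy between the separate, relaxed molecules of the two sides at ωB97M-V/def2-TZVP//B3LYP-D3(BJ)/def2-SVP in the gas phase. On the reaction energy, the blind forecast of -21.0 kcal/mol for the reaction energy in electronic energy between the separate, relaxed molecules of the two sides at ωB97M-V/def2-TZVP//B3LYP-D3(BJ)/def2-SVP in the gas phase was 11.3 kcal/mol too high.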